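`[H]/[N:3]=[CH:6]/[C:9](=C)[C:5](C)(O)[NH2:2]`

N3-H2 has to form in the reaction `[H]/[N:3]=[CH:6]/[C:9](=C)[C:5](C)(O)[NH2:2]>>[H]/[N:2]=[C:5](\C)O.C=[C:9]=[CH:6][NH2:3]`. N2-H2 and C5-C9 have to break. A class here gathers steps in which the same bonds change; in this step a hydrogen-nitrogen bond forms, a carbon-carbon bond breaks, a hydrogen-nitrogen bond breaks, a carbon-carbon single bond becomes a double bond, a carbon-nitrogen single bond becomes a double bond and a carbon-nitrogen double bond becomes a single bond; its fellow members are steps that start from one molecule, from a public data set, recomputed here. Of a structure only the changing bonds, and which of them have an atom in common, decide on membership; 10 non-hydrogen atoms is the largest member's size.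

The reactant `[H]/[N:3]=[CH:6]/[C:9](=C)[C:5](C)([NH2:2])O` is one open-chain molecule. Its C5 is a carbon with four non-hydrogen neighbours: a methyl group, a hydroxyl group, the amino nitrogen N2 and C9. N2 holds two hydrogens, one of them H2. C9 carries a terminal methylene group by a double bond and is joined by a single bond to C6, a carbon with one hydrogen. C6 is doubly bonded to N3, an imine nitrogen with one hydrogen of its own. Along the chain from N3 to N2 stand C6, C9 and C5. At the saddle point the reacting atoms N3, C6, C9, C5, N2 and H2 form a ring of six atoms. C5-N2 rises to a double bond, C6-C9 rises to a double bond, and N3-C6 drops to a single bond. One molecule gives two: in `[H]/[N:2]=[C:5](\C)O`, N2 is an imine nitrogen with one hydrogen; `C=[C:9]=[CH:6][NH2:3]` is an allene with C9 at its centre, and N3 is now an amino nitrogen with two hydrogens.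

Gas phase, electronic energies, barriers from the minimum at the reactant end of the path; the geometries come from B3LYP-D3(BJ)/def2-SVP. +7.5 kcal/mol: by so much this step's barrier moves from B3LYP-D3(BJ)/def2-SVP, 43.3 kcal/mol, to ωB97M-V/def2-TZVP, 50.8 kcal/mol. The 46 steps of its class computed alike show +7.7 kcal/mol in the median for that change, eight of ten between +5.1 kcal/mol and +9.6 kcal/mol: this step lies inside that span. For a next step computed alike expect the barrier at ωB97M-V/def2-TZVP within 2.6 kcal/mol of its barrier at B3LYP-D3(BJ)/def2-SVP plus the class's median: of the steps counted, eight of ten or more bear that out. With nothing added this step's barriers at B3LYP-D3(BJ)/def2-SVP and at ωB97M-V/def2-TZVP lie 7.5 kcal/mol apart; the sum with the median, 51.0 kcal/mol, is 0.2 kcal/mol off, within the allowance. This step is itself among the 46 steps counted.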